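Which bonds have to be made, and which broken, in `O=[C:8]=[CH:4]Cl.C[Si](C)(C)OC[CH:9]=[O:5]>>C[Si](C)(C)OC[C@H:9]1[C@@H:4](Cl)[C:8](=O)[O:5]1`? The step drawn here, read from left to right, is a [2+2] cycloaddition of a ketene with a carbonyl compound to a beta-lactone.

Start on the left. What is the ketene partner? It is chloroketene, `O=[C:8]=[CH:4]Cl`: C8 is the central carbon, double-bonded to its oxygen and to C4, and C4 carries one hydrogen and the chlorine. The other molecule, `C[Si](C)(C)OC[CH:9]=[O:5]`, is an aldehyde: C9 is the carbonyl carbon, double-bonded to O5, and it carries one hydrogen and a methylene group. That methylene group is joined to an oxygen bearing the trimethylsilyl group.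

What do you find new on the right? Two bonds link the partners: C4-C9 forms, and C8-O5 forms. What is gone? C4-C8 drops to a single bond, and C9-O5 drops to a single bond. You can see that no atom leaves its partner.

The product, `C[Si](C)(C)OC[C@@H:9]1[O:5][C:8](=O)[C@@H:4]1Cl`, contains a four-membered ring of three carbons and one oxygen. C8 is now a carbonyl carbon bonded to C4 and O5. C4 and C9 are now stereocentres, each drawn with a defined configuration.

The geometries come from B3LYP-D3(BJ)/def2-SVP and stay the same at both levels; the comparison is of electronic energies in the gas phase; reaction energies are differences between the separate, relaxed molecules of the two sides. The reaction energy of this step is -34.4 kcal/mol at B3LYP/def2-SVP, -40.5 kcal/mol at B3LYP-D3(BJ)/def2-SVP: the reaction energy shifts by -6.1 kcal/mol. Within the class, over 383 counted steps, the same change of level shifts the reaction energy by -5.6 kcal/mol in the median, by -7.2 kcal/mol to -4.3 kcal/mol in eight of ten; among those counted, this step lies inside that span. For a further step of this class, its reaction energy at B3LYP/def2-SVP less 5.6 kcal/mol stands for the one at B3LYP-D3(BJ)/def2-SVP, give or take 1.6 kcal/mol, as far as that span reaches from the median; that margin is on the change of level alone. For this step the rule yields -34.4 kcal/mol less 5.6 kcal/mol, that is -40.0 kcal/mol; the value computed at B3LYP-D3(BJ)/def2-SVP is -40.5 kcal/mol, 0.5 kcal/mol away, inside the margin.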